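In `[CH2:1]=[CH:9][CH2:5][CH2:6][CH:7]=[CH2:2]>>[CH2:1]([CH:9]=[CH2:5])[CH2:2][CH:7]=[CH2:6]` the bond to be made is C1-C2 and the bond to be broken is C5-C6. As drawn, from left to right, this step is a Cope rearrangement.

The reactant is an open chain of six carbon atoms that holds carbon and hydrogen alone, with no substituent on any atom of the chain. Read along the chain, the labels run C1, C9, C5, C6, C7, C2. C1 and C2 are the two terminal methylene carbons, and each carries a double bond to its neighbour: C1 to C9, and C2 to C7. C9 and C7 are methine carbons, each bearing one hydrogen. C5 and C6 are the two methylene carbons in the interior of the chain, joined to each other by the single bond that is to break.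

Beyond the bond made and the bond broken, four bonds of the chain change. C9-C5 rises to a double bond, and so does C6-C7. C1-C9 drops to a single bond, and so does C7-C2. No bond to hydrogen changes, and every hydrogen stays on its carbon. At the saddle point the reacting atoms C1, C9, C5, C6, C7 and C2 form a ring of six atoms, in the shape of a boat.

New in the product are the single bond C1-C2, now in the interior of the chain, and the double bonds C9-C5 and C6-C7 at its two termini, where C5 and C6 now stand as the terminal methylene carbons. With the labels taken away, the product is drawn as `C=CCCC=C`, the same structure as the reactant `C=CCCC=C`.

On geometries from B3LYP-D3(BJ)/def2-SVP throughout: electronic energies in the gas phase, with barriers from the reactant at its lowest located minimum. At B3LYP-D3(BJ)/def2-SVP this step's barrier is 40.2 kcal/mol, at ωB97M-V/def2-TZVP 46.9 kcal/mol: a move by +6.7 kcal/mol. For that change the class's median is +7.2 kcal/mol over 506 steps computed alike; eight of ten lie between +5.5 kcal/mol and +9.3 kcal/mol; this step lies inside that span. What to allow for on a next step of this class computed alike: 2.1 kcal/mol around the barrier at B3LYP-D3(BJ)/def2-SVP with the class's median added, as in eight of ten or more of these steps. On this step itself 40.2 kcal/mol with the median added gives 47.4 kcal/mol, 0.5 kcal/mol from the 46.9 kcal/mol at ωB97M-V/def2-TZVP: within that allowance.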